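Draw the two ketones, `COC[C:6](=[O:1])c1ccc(C#N)cc1` and `COC[C:6](=[O:1])c1ccc(F)cc1`, next to the reagent `[BH3-:7][NH3+:9]`. The carbonyl carbon C6 is double-bonded to O1 and carries a methoxymethyl arm on one side and a para-substituted phenyl ring on the other. Boron B7 holds the hydrogen H7, nitrogen N9 holds the hydrogen H9, and B7 and N9 are bonded to each other. As drawn, H7-C6 and H9-O1 form, B7-H7 and H9-N9 break, and C6-O1 drops to a single bond. One thing differs between the two reactions: the group on C6 is 4-cyanophenyl in one and 4-fluorophenyl in the other. The cyano group or the fluorine stands on the ring carbon opposite the one bonded to C6, so it touches no reacting atom directly.

The forecaster reasoned that hydride delivery to C6 would be the decisive event. It reasoned that C6 would become more negative as the hydride came in. A group that pulls electron density out of the ring and out of C6 should lower the energy of the transition state. The forecaster judged the cyano group a strong puller by both induction and conjugation. The forecaster thought fluorine would pull by induction and give density back to the ring, with a net effect close to neutral. The forecaster expected the proton transfer to O1 to respond the opposite way, but it reasoned that the hydride step should outweigh that. The forecaster concluded that the 4-cyanophenyl member would have the lower barrier, and it guessed a size for the gap.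

What follows is electronic energy at ωB97M-V/def2-TZVP on geometries from B3LYP-D3(BJ)/def2-SVP in the gas phase wherever nothing else is named, with each barrier counted from the separated molecules. The blind forecast that the 4-cyanophenyl member would have the lower barrier holds: the barrier in electronic energy above the separated molecules at ωB97M-V/def2-TZVP//B3LYP-D3(BJ)/def2-SVP in the gas phase for the 4-fluorophenyl member, 6.9 kcal/mol, is higher than that for the 4-cyanophenyl member, 5.1 kcal/mol. As to the size, the blind forecast of 2.0 kcal/mol for the gap by which the 4-cyanophenyl member would lie below the other, both barriers taken in electronic energy above the separated molecules at ωB97M-V/def2-TZVP//B3LYP-D3(BJ)/def2-SVP in the gas phase, came out 0.2 kcal/mol too large, which counts as a hit. With the para group swapped, the barrier in electronic energy above the separated molecules at ωB97M-V/def2-TZVP//B3LYP-D3(BJ)/def2-SVP in the gas phase of the 4-cyanophenyl member lies 1.8 kcal/mol below that of the 4-fluorophenyl member.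

Now the transition states themselves. The bond orders are of Wiberg's kind, in the IAO basis, at B3LYP-D3(BJ)/def2-SVP. The transition state is early in both members. The varied ring sits on C6. The bonds to ask about next are H7-C6 and, on the boron side, B7-H7. B7-H7 and H7-C6 are about equally far along at the transition state of the 4-cyanophenyl member, and B7-H7 and H7-C6 are about equally far along at the transition state of the 4-fluorophenyl member.

Then the hydrogen coming off nitrogen. At the transition state of the 4-cyanophenyl member, H9-O1 and H9-N9 are about equally far along, and H9-O1 and H9-N9 are about equally far along at the transition state of the 4-fluorophenyl member. Set beside the oxygen end of that transfer, B7-H7 is further along than H9-O1 at the transition state of the 4-cyanophenyl member, and B7-H7 is further along than H9-O1 at the transition state of the 4-fluorophenyl member. For the nitrogen end, at the transition state of the 4-cyanophenyl member, H9-N9 is less advanced than B7-H7, and B7-H7 is further along than H9-N9 at the transition state of the 4-fluorophenyl member. Turning to the carbon end, H7-C6 is further along than H9-O1 at the transition state of the 4-cyanophenyl member, and at the transition state of the 4-cyanophenyl member, H7-C6 is further along than H9-N9. The two members are about the same in the mean share of their change in bond order that the four forming and breaking bonds have made, the share of its change in bond order that H9-O1 has made, the share of its change in bond order that H7-C6 has made, the share of its change in bond order that H9-N9 has made, the share of its change in bond order that B7-H7 has made and the synchronicity, all at the transition state.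

The step ends at the alcohols `COC[C@@H](O)c1ccc(C#N)cc1` and `COC[C@H](O)c1ccc(F)cc1`, with `BN` left from the reagent. On that end point, the reaction energy in electronic energy between the separate, relaxed molecules of the two sides at ωB97M-V/def2-TZVP//B3LYP-D3(BJ)/def2-SVP in the gas phase for the 4-cyanophenyl member, -23.1 kcal/mol, is lower than that for the 4-fluorophenyl member, -20.8 kcal/mol. For a second reading of the barriers, the barrier in electronic energy above the separated molecules at B3LYP-D3(BJ)/def2-SVP in the gas phase for the 4-fluorophenyl member, 1.5 kcal/mol, is higher than that for the 4-cyanophenyl member, -0.3 kcal/mol.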